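The bonds that have to change in `O=C1C[N:2]2[CH2:5][CH2:7][C@@H:8]12>>[CH2:5]=[CH2:7].O=C1C[N:2]=[CH:8]1` are C7-C8, N2-C5, C5-C7 and N2-C8. What is called its class here: steps of two public data sets, computed anew, whose bonds form, break and change in order between the same elements and in the same pattern as this one's. The reactant `O=C1C[N:2]2[CH2:5][CH2:7][C@@H:8]12` is a neutral bicyclic ketone in which two four-membered rings share the N2-C8 bond. One ring runs through N2, C5, C7 and C8, and its two atoms beyond the shared bond are the methylene carbons C5 and C7. The other ring runs from N2 through an unlabelled methylene group to an unlabelled carbonyl carbon and back to C8. N2 is a tertiary amine nitrogen: it bears C5, C8 and that methylene group, and carries no hydrogen. C8 is a ring-fusion carbon and a stereocentre, bearing one hydrogen, N2, C7 and the carbonyl carbon. C5 is bonded to N2 and C7, C7 is bonded to C5 and C8, and each of the two bears two hydrogens. The ketone group stands directly on C8, and the methylene group separates it from N2. Neither of these two groups contains a bond that changes in this step. In the step, C7-C8 breaks and N2-C5 breaks, and the ring that holds C5 and C7 comes apart. At the saddle point the reacting atoms N2, C5, C7 and C8 form a ring of four atoms. The products are ethene, `[CH2:5]=[CH2:7]`, in which C5-C7 rises to a double bond, and `O=C1[CH:8]=[N:2]C1`, a four-membered cyclic ketone in which N2-C8 rises to a double bond; C8 keeps its hydrogen and the carbonyl carbon. Gas phase, electronic energies, barriers from the minimum at the reactant end of the path; the geometries come from B3LYP-D3(BJ)/def2-SVP. +2.0 kcal/mol: by so much this step's barrier moves from M06-2X/def2-TZVP, 83.2 kcal/mol, to ωB97M-V/def2-TZVP, 85.2 kcal/mol. In its class, 85 steps computed alike, the same change comes to +0.6 kcal/mol in the median and to between -0.3 kcal/mol and +1.7 kcal/mol in eight of ten: this step lies over the upper end of that span. For a next step of this class computed alike: add the class's median to the barrier at M06-2X/def2-TZVP and allow for 1.1 kcal/mol: in eight of ten or more of these steps the sum lay that near the barrier at ωB97M-V/def2-TZVP. For this step the sum is 83.8 kcal/mol and the barrier at ωB97M-V/def2-TZVP 85.2 kcal/mol: 1.4 kcal/mol apart, outside the allowance; without the median added the miss is 2.0 kcal/mol; this step is itself among the 85 steps counted.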